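`C[C@@:1](c1cc(F)cc(F)c1)([CH2:5][CH:4]=[CH2:9])[CH:8]=[CH2:6]`

Start with C1 in the drawing. You see a quaternary carbon that carries a methyl group, a phenyl ring with two fluorines, and two further carbons: C8, which opens the vinyl group ending in C6, and C5, the methylene of an allyl group that continues through C4 to the terminal C9.

Here is the step as drawn: `C[C@@:1](c1cc(F)cc(F)c1)([CH2:5][CH:4]=[CH2:9])[CH:8]=[CH2:6]>>C/[C:1](c1cc(F)cc(F)c1)=[CH:8]/[CH2:6][CH2:9][CH:4]=[CH2:5]`.

As drawn, from left to right, this step is a Cope rearrangement.

What changes? C9-C6 forms and C5-C1 breaks. C4-C5 rises to a double bond and C1-C8 rises to a double bond, while C9-C4 drops to a single bond and C8-C6 drops to a single bond. At the transition state the reacting atoms form a ring of six atoms, in a boat: they lie roughly as in the boat form of cyclohexane, not as in its chair form.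

What would you expect from these structures? The forecaster reasoned that the step would give up the quaternary centre and gain a trisubstituted alkene conjugated with the aryl ring. That should make the step clearly exothermic, more so than the parent shift. The forecaster reasoned that a boat path should still cost more than a chair path. The forecaster expected release at C1 and developing conjugation to lower the barrier somewhat from the parent's.

So how high is the barrier? Unless something else is named, barriers are counted from the reactant at its lowest located minimum and given in electronic energy, in the gas phase, at ωB97M-V/def2-TZVP//B3LYP-D3(BJ)/def2-SVP. The calculation arrives at a barrier that comes to 47.2 kcal/mol above the reactant at its lowest located minimum, in electronic energy at ωB97M-V/def2-TZVP//B3LYP-D3(BJ)/def2-SVP in the gas phase.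

The blind forecast of 35.0 kcal/mol for the barrier in electronic energy above the reactant at its lowest located minimum at ωB97M-V/def2-TZVP//B3LYP-D3(BJ)/def2-SVP in the gas phase lies 12.2 kcal/mol under the calculated value.

But which barrier do you mean? Put in the zero-point energy and you have a barrier that comes to 45.7 kcal/mol above the reactant at its lowest located minimum, in electronic energy with zero-point energy at ωB97M-V/def2-TZVP//B3LYP-D3(BJ)/def2-SVP in the gas phase. Go on to enthalpy and you reach a barrier that comes to 45.4 kcal/mol above the reactant at its lowest located minimum, in enthalpy at ωB97M-V/def2-TZVP//B3LYP-D3(BJ)/def2-SVP in the gas phase. Free energy then gives a barrier that comes to 46.6 kcal/mol above the reactant at its lowest located minimum, in free energy (harmonic, 1 atm) at ωB97M-V/def2-TZVP//B3LYP-D3(BJ)/def2-SVP in the gas phase.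

What about the soft vibrations? The treatment of low modes after Grimme gives each vibration an entropy between that of a harmonic oscillator and that of a free rotor, closer to the rotor the softer the vibration, while zero-point energy and enthalpy stay harmonic. With that treatment you get a barrier that comes to 46.2 kcal/mol above the reactant at its lowest located minimum, in free energy (low modes after Grimme, 1 atm) at ωB97M-V/def2-TZVP//B3LYP-D3(BJ)/def2-SVP in the gas phase.

Now change the standard state. The harmonic treatment gives a barrier that comes to 46.6 kcal/mol above the reactant at its lowest located minimum, in free energy (harmonic, 1 M) at ωB97M-V/def2-TZVP//B3LYP-D3(BJ)/def2-SVP in the gas phase. The treatment after Grimme gives a barrier that comes to 46.2 kcal/mol above the reactant at its lowest located minimum, in free energy (low modes after Grimme, 1 M) at ωB97M-V/def2-TZVP//B3LYP-D3(BJ)/def2-SVP in the gas phase.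

From where do you count? Start at the minimum on the path itself and you find a barrier that comes to 45.0 kcal/mol above the minimum at the reactant end of the path, in electronic energy at ωB97M-V/def2-TZVP//B3LYP-D3(BJ)/def2-SVP in the gas phase.

Where does the step lead? The path shows a -5.4 kcal/mol reaction energy between the minima at the two ends of the path, in electronic energy at ωB97M-V/def2-TZVP//B3LYP-D3(BJ)/def2-SVP in the gas phase. The same path shows a -7.1 kcal/mol reaction energy between the minima at the two ends of the path, in electronic energy at B3LYP-D3(BJ)/def2-SVP in the gas phase. The step shows a -3.4 kcal/mol reaction energy between the reactant and the product, each at its lowest located minimum, in electronic energy at ωB97M-V/def2-TZVP//B3LYP-D3(BJ)/def2-SVP in the gas phase.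

The blind forecast of -11.0 kcal/mol for the reaction energy in electronic energy between the reactant and the product, each at its lowest located minimum at ωB97M-V/def2-TZVP//B3LYP-D3(BJ)/def2-SVP in the gas phase lies 7.6 kcal/mol under the calculated value.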